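On seeing the structures, the forecaster thought of a hydrogen hopping between two neighbours. We have `CNC(=O)C=O` on the board, and the labelled version `CNC(=O)[CH:7]=[O:1]` tells us where to look. The aldehyde carbon C7 carries H7 and is double-bonded to O1. In the product `CNC([O-])=[C:7]=[OH+:1]` the same hydrogen sits on O1, and C7 has no hydrogen left. C7-H7 breaks, O1-H7 forms, and the three reacting atoms C7, O1 and H7 close a ring of three atoms at the transition state. The methylamide part next door keeps its atoms, and as drawn its oxygen takes a formal negative charge while O1 takes the positive one.

Let us retell the reasoning before we look at any number. The forecaster pictured H7 bridging between C7 and O1 in that small ring. It reasoned that the overlap available to the migrating hydrogen would be poor there. The forecaster argued that the old bond to carbon should have to be given up almost entirely before the new bond to oxygen pays anything back, and that the barrier should therefore be very large. The forecaster thought that the neighbouring amide would take up some of the electron density left on C7, and that this would help the product somewhat. Even so, the product was expected to lie high above the reactant. The forecaster concluded that the transition state should be late. From that it inferred that the bond from carbon to H7 would be clearly stretched, and that H7 would already sit close to the oxygen.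

Now the calculation, geometry to begin with. We start from C7-H7 at 1.12 Å at the reactant end of the path. At the saddle point the optimised structure has C7-H7 at 1.28 Å at the transition state. The forecast of 1.32 Å for C7-H7 is 0.04 Å longer than the calculated value and counts as a hit. On the oxygen side of the triangle we find O1-H7 at 1.16 Å, and for reference the finished bond is O1-H7 at 0.97 Å at the product end of the path. For this second distance, the blind forecast of 1.20 Å for O1-H7 at the transition state is 0.04 Å longer than the calculated value and counts as a hit.

Next, how high is the climb? A word on conventions: unless something else is named, an energy here is an electronic energy at B3LYP-D3(BJ)/def2-SVP in the gas phase, and a barrier is counted from the minimum at the reactant end of the path. With that settled, keeping the structures of the saddle point and of the minima on both sides as B3LYP-D3(BJ)/def2-SVP gave them, the barrier in electronic energy above the minimum at the reactant end of the path in the gas phase is 89.8 kcal/mol at B3LYP-D3(BJ)/def2-SVP, 88.8 kcal/mol at M06-2X/def2-TZVP and 87.3 kcal/mol at ωB97M-V/def2-TZVP. The end point of the path gives a reaction energy of 57.6 kcal/mol in electronic energy between the minima at the two ends of the path at B3LYP-D3(BJ)/def2-SVP in the gas phase. For the hydrogen shift itself we write on the board a barrier of 89.8 kcal/mol in electronic energy above the minimum at the reactant end of the path at B3LYP-D3(BJ)/def2-SVP in the gas phase. The blind forecast of 72.0 kcal/mol for the barrier in electronic energy above the minimum at the reactant end of the path at B3LYP-D3(BJ)/def2-SVP in the gas phase lies 17.8 kcal/mol under the calculated value.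

What remains is where on the path the saddle point sits, and for that we turn from lengths to bond orders. One more convention: charges are IAO charges and bond orders are Wiberg bond orders in the IAO basis. The bridging hydrogen is held by C7-H7 with a bond order of 0.47 at the transition state and by O1-H7 with a bond order of 0.37. Counted as progress, C7-H7 has made 48% of its change in bond order, and O1-H7 has made 40% of its change in bond order. The carbonyl bond itself appears as C7-O1 with a bond order of 1.73. We can also note that the path runs in one stage, with a synchronicity of 0.91 at the transition state. C7-H7 and O1-H7 thus change more nearly in step than in the forecaster's guess that the old bond would be almost entirely given up first. Averaging over the pair, on average the two forming and breaking bonds stand at 44% of their change in bond order at the transition state. As to the position of the saddle point, the blind forecast that the transition state would be late does not hold: the transition state is central.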